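`FC(F)(F)[C:7]#[N+:4][S-:9].c1csc([CH:8]=[O:1])c1`

Two bonds have to be made, C7-C8 and S9-O1, in this reaction: `FC(F)(F)[C:7]#[N+:4][S-:9].c1csc([CH:8]=[O:1])c1>>FC(F)(F)[C:7]1=[N:4][S:9][O:1][C@H:8]1c1cccs1`. No bond is drawn as breaking outright. C8-O1 drops to a single bond. C7, which carries the trifluoromethyl group, is triple-bonded to N4 on the left and double-bonded to it on the right. On the left N4 carries the plus charge and S9 the minus charge; on the right neither carries a charge. C8 keeps its hydrogen and its thiophene ring, and it comes out as a stereocentre in the drawn product. The product carries a new five-membered ring.

As drawn, from left to right, this step is a 1,3-dipolar cycloaddition of a nitrile sulfide to a carbonyl group. This way round is computed here as a rival to the other one; whether partners of these two kinds take it in an experiment is not said here.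

A synthetic chemist asks for one number, the barrier. One saddle point can carry several numbers under that name, all of them correct. Which energy is being quoted, and from what zero? How high is the saddle point on that scale? How far does the number move when the same structures go through other levels of theory? And what happens to it once a model solvent surrounds the molecules?

Unless something else is named, an energy here is an electronic energy at ωB97M-V/def2-TZVP on geometries from B3LYP-D3(BJ)/def2-SVP in the gas phase, and a barrier is counted from the separated molecules. On those terms, the step has to clear a 13.4 kcal/mol barrier in electronic energy above the separated molecules at ωB97M-V/def2-TZVP//B3LYP-D3(BJ)/def2-SVP in the gas phase.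

Same structures, other recipes: that comes next. Keeping the structures of the saddle point and of the minima on both sides as B3LYP-D3(BJ)/def2-SVP gave them, the barrier in electronic energy above the separated molecules in the gas phase is 9.9 kcal/mol at B3LYP-D3(BJ)/def2-SVP, 10.1 kcal/mol at B3LYP-D3(BJ)/6-31G(d), 13.2 kcal/mol at B3LYP-D3(BJ)/def2-TZVP, 8.4 kcal/mol at PBE0-D3(BJ)/def2-SVP and 13.4 kcal/mol at ωB97M-V/def2-TZVP.

I read those figures against the level that supplied the geometries, one recipe at a time. First, set against B3LYP-D3(BJ)/def2-SVP, B3LYP-D3(BJ)/6-31G(d)//B3LYP-D3(BJ)/def2-SVP moves the barrier, counted from the separated molecules, by 0.2 kcal/mol, which counts as about the same, both in electronic energy in the gas phase. Next, set against B3LYP-D3(BJ)/def2-SVP, B3LYP-D3(BJ)/def2-TZVP//B3LYP-D3(BJ)/def2-SVP raises the barrier, counted from the separated molecules, by 3.3 kcal/mol, both in electronic energy in the gas phase. Then, set against B3LYP-D3(BJ)/def2-SVP, PBE0-D3(BJ)/def2-SVP//B3LYP-D3(BJ)/def2-SVP lowers the barrier, counted from the separated molecules, by 1.5 kcal/mol, both in electronic energy in the gas phase.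

The last of those questions remains, and it has four answers. To begin, going from the gas phase to a conductor-like polarizable continuum model of acetonitrile at B3LYP-D3(BJ)/def2-SVP, in electronic energy, raises the barrier, counted from the separated molecules, by 2.3 kcal/mol. Next, going from the gas phase to the SMD (solvation model based on density) continuum model of acetonitrile at B3LYP-D3(BJ)/def2-SVP, in electronic energy, raises the barrier, counted from the separated molecules, by 2.7 kcal/mol. Then, going from the gas phase to a conductor-like polarizable continuum model of toluene at B3LYP-D3(BJ)/def2-SVP, in electronic energy, raises the barrier, counted from the separated molecules, by 1.2 kcal/mol. Lastly, going from the gas phase to the SMD (solvation model based on density) continuum model of toluene at B3LYP-D3(BJ)/def2-SVP, in electronic energy, raises the barrier, counted from the separated molecules, by 2.2 kcal/mol.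

That leaves where the step leads. The path shows a -11.5 kcal/mol reaction energy in electronic energy between the minima at the two ends of the path at B3LYP-D3(BJ)/def2-SVP in the gas phase. The same path carries a -27.8 kcal/mol reaction energy in electronic energy between the minima at the two ends of the path at ωB97M-V/def2-TZVP//B3LYP-D3(BJ)/def2-SVP in the gas phase.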